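`Cl[C:1]#[N+:4][N-:3]c1ccccc1.c1ccc([C:5]#[CH:9])nc1>>Cl[c:1]1[n:4][n:3](-c2ccccc2)[cH:9][c:5]1-c1ccccn1`

`Cl[C:1]#[N+:4][N-:3]c1ccccc1.COB(OC)[C:5]#[CH:9]>>COB(OC)[c:5]1[c:1](Cl)[n:4][n:3](-c2ccccc2)[cH:9]1`

The two reactions shown share their class: either one, taken from left to right as drawn, is a 1,3-dipolar cycloaddition of a nitrile imine to an alkyne.

The 2-pyridyl member and the dimethoxyboryl member have the same nitrile imine on the left-hand side, `Cl[C:1]#[N+:4][N-:3]c1ccccc1`: a chain of C1, N4 and N3 with chlorine on C1 and a phenyl ring on N3, C1-N4 drawn as a triple bond, a positive formal charge on N4 and a negative one on N3. Its partner is a terminal alkyne with the triple bond C5-C9 and a hydrogen on C9: `[CH:9]#[C:5]c1ccccn1` in the 2-pyridyl member, `[CH:9]#[C:5]B(OC)OC` in the dimethoxyboryl member. The right-hand side of each reaction is one molecule, `Cl[c:1]1[n:4][n:3](-c2ccccc2)[cH:9][c:5]1-c1ccccn1` in the 2-pyridyl member and `COB(OC)[c:5]1[cH:9][n:3](-c2ccccc2)[n:4][c:1]1Cl` in the dimethoxyboryl member, with a ring of five atoms: C1, N4, N3, C9 and C5. Two new bonds close this ring: C1-C5 forms and N3-C9 forms. The triple bonds C1-N4 and C5-C9 are gone as such, both atom pairs staying bonded within the ring, and the formal charges on N4 and N3 are gone as well. The one group that is changed stands on C5, an atom whose bonds change, on both sides of the reaction: on the alkyne carbon on the left, on the ring carbon that carries the new bond C1-C5 on the right. In the 2-pyridyl member it is a pyridine ring bound through the carbon next to its nitrogen; in the dimethoxyboryl member it is a boron atom bearing two methoxy groups.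

Neither the level nor the medium changes: each number is a reaction energy at B3LYP-D3(BJ)/def2-SVP in the gas phase; structures are not part of the comparison: reactants and products are those of B3LYP-D3(BJ)/def2-SVP, and so are the harmonic frequencies; both reaction energies are defined alike: the difference between the separate, relaxed molecules of the two sides, with the left-hand side subtracted; reaction energies are ranked with their signs, the more negative being the lower, and not ranked at 1.0 kcal/mol or less apart; in the zero-point-corrected energy each molecule's electronic energy is raised by the zero-point energy of its harmonic vibrations.

In electronic energy the 2-pyridyl member shows a reaction energy of -117.7 kcal/mol, the dimethoxyboryl member one of -110.7 kcal/mol, so that the 2-pyridyl member lies 7.0 kcal/mol lower.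

The reaction energies in the zero-point-corrected energy are -112.3 kcal/mol (the 2-pyridyl member) and -105.3 kcal/mol (the dimethoxyboryl member): a difference of 7.0 kcal/mol, and the 2-pyridyl member lies lower.

On paper, the dimethoxyboryl member's reaction forwards and the 2-pyridyl member's backwards add up to an exchange, whose energy is the dimethoxyboryl member's reaction energy less the 2-pyridyl member's.

The 2-pyridyl member's reaction energy shifts by +5.4 kcal/mol between electronic energy and the zero-point-corrected energy; the dimethoxyboryl member's shifts by +5.4 kcal/mol: the difference stays at +7.0 kcal/mol, the same to the tenth.

Within the class (114 counted pairs from 136 reactions), signs aside, the median is 5.7 kcal/mol for a reaction energy's shift and 0.2 kcal/mol for a difference's change, and 0.3 kcal/mol bounds the change in eight pairs out of ten; a lower member is named in electronic energy in 87 pairs; in the zero-point-corrected energy that member stays lower in 86, gives way in none, and the call is too close in 1; that count includes this pair.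

If a further pair from the class is to be judged, the difference in electronic energy serves as the estimate in the zero-point-corrected energy, to within 0.3 kcal/mol eight times out of ten; the ranking is kept in 86 of 87 ranked pairs; one reaction energy alone shifts by 5.7 kcal/mol in the median, at least double the 0.2 kcal/mol of a difference; whether the harmonic treatment is right in itself, these counts do not say.

In this pair the difference is the same to the tenth at both settings, within the rule's 0.3 kcal/mol; and the 2-pyridyl member keeps the lower reaction energy from electronic energy to the zero-point-corrected energy.

How often such an estimate holds was counted on some computed cases of the class; for further cases it may hold less often.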